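Cyano groups sit directly on two of the reacting atoms in the reaction as drawn, `N#C[C:3]1=[CH:4][CH:6]=[CH:1]C1.N#C[C:2]#[CH:9]>>N#C[C@:3]12C[C@H:1]([CH:6]=[CH:4]1)[CH:9]=[C:2]2C#N`: one on C3 of the ring and one on C2 of the alkyne.

As drawn, from left to right, this step is a Diels-Alder reaction with an alkyne as the dienophile.

Which atoms of the diene `N#C[C:3]1=[CH:4][CH:6]=[CH:1]C1` take part? The molecule is a ring of five carbons. C3-C4 and C6-C1 are its double bonds, and the single bond C4-C6 joins them. C3 carries the cyano group and no hydrogen, while C4, C6 and C1 carry one hydrogen each. The fifth ring atom, a methylene carbon, links C1 to C3 and has no bond on the list of changes.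

What does the partner `[CH:9]#[C:2]C#N` bring? It brings the triple bond C2-C9. C2 bears the second cyano group, and C9 bears a hydrogen.

Which end meets which? The labels pair C3 with C2 and C1 with C9, so the two carbons that bear cyano groups become neighbours. The two carbons that bear hydrogen, C1 and C9, become neighbours as well.

Which bonds change? Two bonds form, C3-C2 and C1-C9. No bond breaks outright. C3-C4 drops to a single bond, and C6-C1 drops to a single bond. C4-C6 rises to a double bond, and C2-C9 drops to a double bond. At the saddle point the reacting atoms form a ring of six atoms.

What is new in the product `N#C[C:2]1=[CH:9][C@H:1]2[CH:6]=[CH:4][C@:3]1(C#N)C2`? It has a bicyclic skeleton, in which the methylene carbon is the bridge between C1 and C3. C3 now bears four carbon neighbours, its cyano group among them, and C1 is a stereocentre at the other bridgehead.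

B3LYP-D3(BJ)/def2-SVP, gas phase, for energies, geometries and harmonic frequencies alike; in this class two molecules meet at the saddle point, and both barriers count from the separated molecules. Zero-point energy is what a molecule's vibrations keep at absolute zero; a barrier takes in its change from starting point to saddle point. This reaction's barrier: 13.5 kcal/mol in electronic energy, 14.6 kcal/mol with zero-point energy; the correction is +1.1 kcal/mol. In the 78 reactions counted for this class the median correction is +1.0 kcal/mol, four in five from +0.6 kcal/mol to +1.2 kcal/mol. Among these reactions a correction of +1.0 kcal/mol brought the electronic barrier to the one with zero-point energy, within a margin of 0.4 kcal/mol, in at least four cases in five. 13.5 kcal/mol plus 1.0 kcal/mol makes 14.5 kcal/mol; computed: 14.6 kcal/mol; the gap, 0.1 kcal/mol, lies inside the margin.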